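What barrier, what lengths of the forming bonds and what kind of transition state belong to the step `COC(=O)[CH:6]=[N+:4]=[N-:3].CC(C)(C)C[C:5]#[CH:1]>>COC(=O)[C@H:6]1[N:4]=[N:3][CH:1]=[C:5]1CC(C)(C)C`?

The forecaster reasoned that C6 would be the nucleophilic end of the diazo unit, and that N3 would be the electrophilic end. The ester group on C6 should withdraw electron density, yet C6 should stay the nucleophilic end. The alkyne would be barely polarized, and its alkyl chain on C5 would be a weak donor. The forecaster thought that this chain would stand next to the ester-bearing carbon and stretch C6-C5 a little. The forecaster expected C6-C5 to be the shorter of the two forming bonds, and expected N3-C1 to be the longer one. A weakly activated alkyne and an unfavourable orientation should push the barrier above that of a well-matched pair. Both forming bonds should still be long at the transition state, and the ring should be far from closed. The forecaster concluded that the transition state would be central.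

As drawn, from left to right, this step is a 1,3-dipolar cycloaddition of a diazo compound to an alkyne. Partner A is `COC(=O)[CH:6]=[N+:4]=[N-:3]`, which bears N3, N4 and C6, and partner B is `[CH:1]#[C:5]CC(C)(C)C`, which bears C1 and C5. C6 carries the ester group, C5 carries the alkyl chain and C1 is the terminal carbon of the alkyne. Two bonds form, C6-C5 and N3-C1, and they close a five-membered ring. C6-N4 drops to a single bond, C5-C1 drops from a triple to a double bond, and C6 is tetrahedral in the product.

Start with the geometry at the ester-bearing carbon. The optimised structure has a C6-C5 distance of 2.27 Å at the transition state. The forecast of 2.27 Å for C6-C5 came out exactly right, which counts as a hit. Now turn to the terminal carbon of the alkyne. The other forming contact shows an N3-C1 distance of 2.18 Å. The forecast of 2.48 Å for N3-C1 came out 0.30 Å too long. The finished ring has a C6-C5 distance of 1.51 Å at the product end of the path and an N3-C1 distance of 1.42 Å.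

The energy comes next. Energies are given in electronic energy with zero-point energy at ωB97M-V/def2-TZVP//B3LYP-D3(BJ)/def2-SVP in the gas phase and a barrier is counted from the complex of the two partners, unless something else is named. On the cost of deformation, the electronic distortion energy of partner A at B3LYP-D3(BJ)/def2-SVP in the gas phase, 22.2 kcal/mol, is larger than that of partner B, 11.6 kcal/mol. The 22.2 kcal/mol of electronic energy to distort partner A, the 11.6 kcal/mol of electronic energy to distort partner B and the electronic interaction energy of -18.9 kcal/mol between them add up to the barrier of 14.9 kcal/mol in electronic energy above the separated molecules at B3LYP-D3(BJ)/def2-SVP in the gas phase. For the height of the step itself, the calculation arrives at a barrier that comes to 25.9 kcal/mol above the complex of the two partners, in electronic energy with zero-point energy at ωB97M-V/def2-TZVP//B3LYP-D3(BJ)/def2-SVP in the gas phase. The blind forecast of 21.5 kcal/mol for the barrier in electronic energy with zero-point energy above the complex of the two partners at ωB97M-V/def2-TZVP//B3LYP-D3(BJ)/def2-SVP in the gas phase came out 4.4 kcal/mol too low. The two ends of the path are related by a reaction energy of -37.2 kcal/mol between the minima at the two ends of the path, in electronic energy with zero-point energy at ωB97M-V/def2-TZVP//B3LYP-D3(BJ)/def2-SVP in the gas phase.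

What remains is the look of the transition state. By bond order is meant the Wiberg bond order in the IAO basis, by charge the IAO charge, at B3LYP-D3(BJ)/def2-SVP. In the frontier orbitals, the gap from the HOMO of partner B to the LUMO of partner A at B3LYP-D3(BJ)/def2-SVP, 5.2 eV, is smaller than the gap from the HOMO of partner A to the LUMO of partner B at B3LYP-D3(BJ)/def2-SVP, 7.8 eV. Between the two molecules, partner A has given up 0.03 e of charge at the transition state and partner B has taken up 0.03 e of charge at the transition state. For the new bonds, the bond order of C6-C5 at the transition state, 0.29, and that of N3-C1, 0.32, are about the same. C6-C5 stands at 30% of its change in bond order at the transition state, and N3-C1 stands at 29% of its change in bond order. The two forming bonds have made 29% of their change in bond order on average, with a synchronicity of 0.98 at the transition state. Among the bonds already present in the two molecules, the optimised structure has a bond order of 1.25 for C6-N4 at the transition state, a bond order of 2.51 for C5-C1 and a bond order of 2.29 for N4-N3. Along the path as a whole, the path runs in one stage. On where this saddle point lies, the blind forecast that the transition state would be central does not hold: this is an early transition state.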